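How high a barrier stands between the two sides of this step, `O(C[CH:8]=[CH2:1])c1c2C(=O)[C@H]([C@@H](Oc2c2[C@@H]([C@@H](c3ccc(O)cc3)Oc2[c:4]1)c1cc(O)cc(c1)O)c1ccc(O)cc1)O>>c12O[C@H](c3ccc(cc3)O)[C@@H](c3cc(cc(O)c3)O)c2c2c(C([C@@H](O)[C@H](c3ccc(O)cc3)O2)=O)c2[c:4]1[C@H:8](CO2)[CH2:1]`? The drawing settles which bonds are involved. In the reactant C4 is the aryl carbon with the unpaired electron, and it has two ring neighbours, each bearing an oxygen. One of these oxygens belongs to a fused ring. The other carries the allyl group, as a methylene joined to C8, which is double-bonded to the terminal carbon C1. The ring carbon bearing the allyl oxygen has, as its other neighbour, a carbon that carries the ketone group. C8-C4 forms, C1-C8 drops to a single bond, and in the product the unpaired electron is drawn on C1, a methylene carbon attached to the new ring. The drawing shows a closure of a five-membered ring by an aryl radical on an allyl group. C8 carries one hydrogen in both structures, and in the product it is a stereocentre.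

Two questions about geometry come from these structures. How far apart are C8 and C4 at the saddle, and how far has C1-C8 moved from a double bond toward a single one? The optimised structure has C8-C4 measuring 2.39 Å at the transition state, and beside it a C1-C8 distance of 1.34 Å at the saddle point. The two outer pictures give a C1-C8 length of 1.32 Å in the path's first minimum and a C1-C8 distance of 1.49 Å at the end of the path. The ring bond appears as a C8-C4 distance of 1.51 Å at the path's product end.

What, then, does the closure cost in energy? For the numbers that answer this, the scale is gas-phase free energy (low modes after Grimme, at 298 K and 1 atm), from the minimum on the reactant side. The structures and energies are those of OrbMol v2 (a neural network potential). This step has a barrier that comes to 3.0 kcal/mol. The ring closure carries a reaction energy that comes to -36.1 kcal/mol between the two end minima. The barrier is that of one starting conformer. The potential was trained to match ωB97M-V with def2-TZVPD.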